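`CC(=O)/[CH:7]=[N+:9](/C)[O-:5].CCO[C:4]#[CH:6]>>CCO[C:4]1=[CH:6][C@H:7](C(C)=O)[N:9](C)[O:5]1`

`C=C/[CH:7]=[N+:9](/C)[O-:5].CCO[C:4]#[CH:6]>>C=C[C@@H:7]1[N:9](C)[O:5][C:4](OCC)=[CH:6]1`

As drawn, from left to right, either reaction is a 1,3-dipolar cycloaddition of a nitrone to an alkyne.

The acetyl member and the vinyl member share their alkyne: C4 carries an ethoxy group, C6 carries a hydrogen, and the two are joined by a triple bond. They also share the working part of the nitrone, where C7 is double-bonded to N9, N9 carries a methyl group and a formal plus charge, and O5 is bonded to N9 with a formal minus charge. Two bonds form in each reaction: C7-C6 and O5-C4. C7-N9 drops to a single bond, and C6-C4 stands as a double bond in the product. Every atom of both partners ends up in the product. The one thing changed is the group on C7: an acetyl group in the acetyl member, a vinyl group in the vinyl member. That group stands directly on a reacting atom, one that gains a bond. Each product is a five-membered ring. It runs from O5 through C4, C6, C7 and N9 back to O5, with no formal charges, the ethoxy group on C4, the methyl group on N9, and the changed group and a hydrogen on C7.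

Either member's barrier starts from the separated molecules; no lower barrier is named where the two lie within 1.0 kcal/mol; the level and the medium stay the same throughout: B3LYP-D3(BJ)/def2-SVP, in the gas phase; no structure is optimised anew for the other kind of energy: geometries and harmonic frequencies are those of B3LYP-D3(BJ)/def2-SVP; a free energy here means 298.15 K and an ideal gas at 1 atm for every molecule; the free energy, unlike the electronic energy, counts that two separate molecules give up free motion to reach one saddle point.

In electronic energy, the acetyl member has a barrier of 5.7 kcal/mol and the vinyl member one of 8.4 kcal/mol; the gap is 2.7 kcal/mol, and the lower barrier is the acetyl member's.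

The acetyl member's barrier stands at 19.3 kcal/mol and the vinyl member's at 22.0 kcal/mol in free energy; between the two lies a gap of 2.7 kcal/mol, the acetyl member being the lower.

Going from electronic energy to free energy, the barrier of the acetyl member moves by +13.6 kcal/mol, that of the vinyl member by +13.6 kcal/mol; the gap, the vinyl member's barrier less the acetyl member's, stays at +2.7 kcal/mol: no move, to the tenth.

Taking the counted pairs of the class together, 264 pairs of 272 reactions, a barrier's move has a median size of 13.4 kcal/mol, a gap's move one of 0.5 kcal/mol, and eight of ten gaps move by no more than 0.9 kcal/mol; 181 of the pairs have a gap that is called in electronic energy: in free energy the order is kept in 162 of these, turned round in none and too close to call in 19; this pair is among those counted.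

Should a further pair of this class come up, the gap in free energy is estimated as the gap in electronic energy, plus or minus 0.9 kcal/mol in eight cases of ten; a barrier by itself moves by 13.4 kcal/mol in the median, at least twice as far as a gap (0.5 kcal/mol); these numbers are on the change of the kind of energy alone, not on how true the harmonic treatment is.

Worked on this pair: a move of 0.0 kcal/mol, within the 0.9 kcal/mol that eight of ten keep; the order of the two holds, with the acetyl member the lower in electronic energy as in free energy.

How often such an estimate holds was counted on some computed cases of the class; for further cases it may hold less often.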